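`CCOC(=O)[CH2:9][C:4](=O)[CH:6]=[N+:5]=[N-:1]`

In this step a ketone carbon, C4, stands right next to a diazo carbon, C6, and on the other side of C4 stands C9, a methylene carbon that also carries the ethyl ester group: `CCOC(=O)[CH2:9][C:4](=O)[CH:6]=[N+:5]=[N-:1]>>CCOC(=O)[CH2:9][CH:6]=[C:4]=O.[N:5]#[N:1]`. The step drawn here, read from left to right, is a Wolff rearrangement.

The reactant `CCOC(=O)[CH2:9][C:4](=O)[CH:6]=[N+:5]=[N-:1]` is an open chain. C6 bears one hydrogen and is joined by a double bond to N5, which has a formal positive charge, and N5 is joined by a double bond to N1, which has a formal negative charge. C4 bears the ketone oxygen and has two carbon neighbours, C6 and C9. Two molecules stand on the product side. One is the ketene `CCOC(=O)[CH2:9][CH:6]=[C:4]=O`, in which C4 is the central carbon, double-bonded to both oxygen and C6, and C6 bears the methylene carbon C9 and one hydrogen. The other is dinitrogen, `[N:5]#[N:1]`, made up of N5 and N1, with a triple bond between them and no formal charges. C9 passes from C4 to C6: C9-C4 breaks, and C9-C6 is the new bond. C6-N5 breaks as well. C4-C6, drawn single in the reactant, rises to a double bond.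

Electronic energies in the gas phase are used throughout; by reaction energy is meant the difference between the separate, relaxed molecules of the two sides; only the level of the energy changes: the geometries are those of B3LYP-D3(BJ)/def2-SVP. At M06-2X/def2-TZVP this step's reaction energy is -31.5 kcal/mol; at ωB97M-V/def2-TZVP it is -32.8 kcal/mol; that is a shift of -1.3 kcal/mol. In this class, with 110 steps counted, the shift has its median at -1.4 kcal/mol; -1.6 kcal/mol to -1.2 kcal/mol holds eight of ten; among those counted, this step lies inside that span. For a further step of this class, take 1.4 kcal/mol off the value at M06-2X/def2-TZVP, and the result estimates its reaction energy at ωB97M-V/def2-TZVP, give or take 0.2 kcal/mol, that span's farthest reach from its median; the margin tells how well the one level can stand in for the other in this class, not how accurate either is. On this step: -31.5 kcal/mol less 1.4 kcal/mol gives -32.9 kcal/mol; the value computed at ωB97M-V/def2-TZVP is -32.8 kcal/mol; 0.1 kcal/mol apart, inside the margin.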